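`C[C:6](O[O:2][CH:9](C)C)=[O:1]`

The bonds that change are C6-O2, C9-O1, C9-O2 and C6-O1, all in `C[C:6](O[O:2][CH:9](C)C)=[O:1]>>C[C:6]1([O:1][CH:9](C)C)O[O:2]1`. Two carbon-oxygen bonds form, a carbon-oxygen bond breaks and a carbon-oxygen double bond becomes a single bond: this step and the other members of its class, steps that start from one molecule, taken from two public data sets and computed anew, share this pattern of bonds. The class takes in which changing bonds share an atom and leaves out all else in a structure; in size the members go up to 10 non-hydrogen atoms. The reactant is an open-chain peroxide with an acyl end and an alkyl end. C6 is the carbonyl carbon of the acyl end: it bears a methyl group, the double bond to O1 and a single bond to an oxygen that carries no label. That oxygen is bonded to O2, and the peroxide link between them is the only oxygen-oxygen bond in the molecule. O2 in turn bears C9, a carbon with two methyl groups and one hydrogen, the centre of an isopropyl group. Neither structure carries a formal charge. C9-O2 breaks and C9-O1 forms. C6-O2 forms and C6-O1 drops to a single bond. At the saddle point C6, O1, C9 and O2 form a ring of four atoms. New in the product, `C[CH:9](C)[O:1][C:6]1(C)O[O:2]1`, is a three-membered ring of C6, O2 and the unlabelled oxygen. C6 now bears that ring's two oxygens, the methyl group and O1, and O1 links it to the isopropyl group through C9. The geometries come from B3LYP-D3(BJ)/def2-SVP; the barriers, electronic energies in the gas phase, count from the minimum at the reactant end of the path. This step's barrier reads 82.6 kcal/mol at M06-2X/def2-TZVP and 79.3 kcal/mol at ωB97M-V/def2-TZVP, a move by -3.3 kcal/mol. Its class, 72 steps computed alike, has a median of -3.0 kcal/mol for that change, with eight of ten from -3.9 kcal/mol to -2.4 kcal/mol: this step lies inside that span. For a next step of this class computed alike, add the class's median to its barrier at M06-2X/def2-TZVP and allow 0.9 kcal/mol either way for the barrier at ωB97M-V/def2-TZVP: in the class itself that held for eight of ten or more of the steps. With nothing added this step's barriers at M06-2X/def2-TZVP and at ωB97M-V/def2-TZVP lie 3.3 kcal/mol apart; the class's median added gives a sum of 79.6 kcal/mol, 0.3 kcal/mol away: within the allowance. The 72 steps counted include this step.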